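`CC(=O)c1ccc([C:1]2=[C:5](Cl)[C:2](=[O:9])[C:4](=[O:10])[O:6]2)cc1>>CC(=O)c1ccc([C:1]([C:5](Cl)=[C:2]=[O:9])=[O:6])cc1.[C-:4]#[O+:10]`

`CC(C)O[C:1]1=[C:5](Cl)[C:2](=[O:9])[C:4](=[O:10])[O:6]1>>CC(C)O[C:1]([C:5](Cl)=[C:2]=[O:9])=[O:6].[C-:4]#[O+:10]`

One class holds both reactions shown: taken from left to right as drawn, either one is a loss of carbon monoxide from a furan-2,3-dione to an alpha-oxoketene.

The single change between the two reactions is the group on C1: the 4-acetylphenyl member carries a 4-acetylphenyl group there, bound through a ring carbon, and the isopropoxy member carries an isopropoxy group, bound through its oxygen. The left-hand side of each reaction is one molecule, a five-membered ring of C1, C5, C2, C4 and O6, with chlorine on C5, O9 as a carbonyl oxygen on C2 and O10 as a carbonyl oxygen on C4. The right-hand side is two molecules: an open chain in which C1 bears O6 as a carbonyl oxygen and C2 with O9 forms the ketene end, and carbon monoxide, made up of C4 and O10. In both reactions, O6-C4 and C4-C2 are gone, and no pair of atoms is bonded on the right that is unbonded on the left. O6-C1 rises to a double bond, C2-C5 rises to a double bond, C5-C1 drops to a single bond, and C4-O10 rises to a triple bond. On both sides the changed group stands directly on C1, an atom whose bonds change. C1 is bonded to O6, which is one end of the broken O6-C4. C4 and C2 are further off from the group.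

Reactants and products keep the structures optimised at B3LYP-D3(BJ)/def2-SVP, at whichever level their energy is computed; both reaction energies are defined alike: the difference between the separate, relaxed molecules of the two sides, with the left-hand side subtracted; only the level changes; the reaction energies stay electronic and in the gas phase; lower means further towards the negative; at 1.0 kcal/mol or less apart, two reaction energies are too close to call.

At M06-2X/def2-TZVP the reaction energy of the 4-acetylphenyl member is 21.5 kcal/mol and that of the isopropoxy member 6.7 kcal/mol: the isopropoxy member is lower in reaction energy by 14.8 kcal/mol.

At ωB97M-V/def2-TZVP the 4-acetylphenyl member shows a reaction energy of 20.1 kcal/mol, the isopropoxy member one of 6.1 kcal/mol, so that the isopropoxy member lies 14.0 kcal/mol lower.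

The isopropoxy member's reaction energy less the 4-acetylphenyl member's equals the energy of an exchange on paper, in which the isopropoxy member's reaction runs forwards and the 4-acetylphenyl member's backwards.

Between M06-2X/def2-TZVP and ωB97M-V/def2-TZVP the shifts in reaction energy are -1.4 kcal/mol for the 4-acetylphenyl member, -0.6 kcal/mol for the isopropoxy member: the difference goes from -14.8 kcal/mol to -14.0 kcal/mol, a change of 0.8 kcal/mol.

For 345 pairs from 238 reactions of the class, the median sizes are 0.6 kcal/mol for the shift of a reaction energy and 0.2 kcal/mol for the change of a difference; in eight pairs out of ten the change stays at 0.7 kcal/mol or less; of 197 pairs with a lower member at M06-2X/def2-TZVP, that member is still the lower at ωB97M-V/def2-TZVP in 184, the other one in none, and the call is too close in 13; this pair is part of that count.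

For a pair of the class that was not counted, carry the difference at M06-2X/def2-TZVP over unchanged; eight times out of ten the difference at ωB97M-V/def2-TZVP lies within 0.7 kcal/mol of that; in 184 of the 197 ranked pairs the lower member stays the same; one reaction energy alone shifts by 0.6 kcal/mol in the median, at least double the 0.2 kcal/mol of a difference; what is measured is the change of level, not the error of either level.

This pair: a change of 0.8 kcal/mol in the difference, outside the 0.7 kcal/mol that covers eight pairs in ten; at M06-2X/def2-TZVP as at ωB97M-V/def2-TZVP, the lower reaction energy belongs to the isopropoxy member.

How often such an estimate holds was counted on some computed cases of the class; for further cases it may hold less often.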